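The forecaster had the structures and the list of bonds that change, and it had no number of the calculation. The step as drawn is `c1c(F)ccc(-c2cc(/[C:4](=[CH:5]\C)[O:6][CH2:7][CH:9]=[CH2:3])[nH]c2-c2ccc(S(N)(=O)=O)cc2)c1>>c1(F)ccc(cc1)-c1c(-c2ccc(cc2)S(=O)(=O)N)[nH]c([C:4](=[O:6])[C@@H:5](C)[CH2:3][CH:9]=[CH2:7])c1`.

In kind, the step is the Claisen rearrangement of an allyl enol ether.

What can be read off the drawing? The reactant carries an allyl group on O6. O6 is bonded to C4, which also bears the pyrrole ring and the double bond to C5, and C5 carries a methyl group. Between the two structures C3-C5 forms and C7-O6 breaks. O6-C4 rises to a double bond and C4-C5 becomes single, while C9-C7 turns into a double bond and C3-C9 drops to a single bond.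

How high should the barrier be? The forecaster judged the unsubstituted parent ether to be the reference. The forecaster reasoned that the pyrrole ring on C4 would stabilise the partial positive character developing there as C7-O6 stretches. It expected a substituent at this position to speed the shift and take energy off the parent's barrier. The forecaster assumed that the methyl group on C5 would have only a small effect. The forecaster judged that conjugation lost in the reactant would offset a little of the gain.

What should the two main distances look like? The forecaster reasoned that stabilisation at C4 would favour a more dissociative geometry. It expected both C7-O6 and C3-C5 to lengthen slightly beyond their values in the parent.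

Now the calculation. The source of the energies and coordinates is OrbMol v2, a neural network potential. The measure is gas-phase electronic energy, from the reactant-side minimum, where nothing else is named.

How do the two sides compare in energy? The calculation arrives at a -25.0 kcal/mol reaction energy between the minima at either end.

And how high is the barrier between them? The step has a 25.0 kcal/mol barrier. The blind guess of 26.0 kcal/mol for the barrier turned out 1.0 kcal/mol too high. The path began from a single initial conformer.

How far have the bonds changed at the top of that barrier? Bond orders are Wiberg values, computed with GFN2-xTB. Around C4 the computed structure has a bond order of 1.42 for C4-C5 in the transition structure and a bond order of 1.29 for O6-C4. Around C9 there are a bond order of 1.34 for C9-C7 and a bond order of 1.55 for C3-C9. The two bonds drawn as forming and breaking come with a bond order of 0.34 for C3-C5 and a bond order of 0.51 for C7-O6.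

What of the bond that forms? The new carbon-carbon bond appears as C3-C5 measuring 1.54 Å at the end of the path. The optimised structure has C3-C5 measuring 2.19 Å at the transition state. The guess of 2.38 Å for C3-C5 proved 0.19 Å too long.

What of the bond that breaks? Next comes C7-O6 measuring 1.44 Å at the reactant end, against C7-O6 measuring 1.84 Å in the transition structure. The guess of 2.05 Å for C7-O6 ended up 0.21 Å too long. The potential aims to copy ωB97M-V in def2-TZVPD. To match DFT on like steps, the energy of the saddle point was lowered by three tenths of a kcal/mol.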